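`C[C:8]#[N+:2][C-:5](c1cccnc1)[CH:6]=[C:3](C)[CH3:9]`

The bonds to make and break are H9-C8 and H9-C9, and the step as drawn is `C[C:8]#[N+:2][C-:5](c1cccnc1)[CH:6]=[C:3](C)[CH3:9]>>C/[CH:8]=[N:2]/[C:5](c1cccnc1)=[CH:6]\[C:3](C)=[CH2:9]`. The step drawn here, read from left to right, is a [1,6] shift of hydrogen from a methyl group, cis to the dipole on the far carbon of the vinyl group, to the nitrile carbon of a C-vinyl nitrile ylide, giving a 2-azatriene.

On the left stands the nitrile ylide `C[C:8]#[N+:2][C-:5]([CH:6]=[C:3](C)[CH3:9])c1cccnc1`, a neutral molecule drawn with a plus charge on N2 and a minus charge on C5. On the right stands the azatriene `[CH2:9]=[C:3](C)/[CH:6]=[C:5](\[N:2]=[CH:8]\C)c1cccnc1`, which carries no formal charges and has three double bonds along its chain. H9 starts on C9 and ends on C8: H9-C9 breaks, and H9-C8 forms as the new bond. C3 bears two methyl groups in the ylide, and C9 is the one that gives up H9. C9 ends as a terminal methylene carbon, and C9-C3 rises to a double bond. C3-C6, the double bond of the vinyl group in the ylide, drops to a single bond. C6-C5 rises to a double bond. At the other end of the dipole, the triple bond between C8 and N2 is drawn as a double bond in the product, and C8 now holds the former H9 as well as its methyl group. The pyridine ring sits on C5, one of the two charged atoms of the ylide, and in the product that same carbon is an alkene carbon carrying the ring.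

In this class one molecule becomes another; geometries, harmonic frequencies and energies are all computed at B3LYP-D3(BJ)/def2-SVP in the gas phase; the two reaction energies told here are taken between the reactant and the product, each at its lowest located minimum, as the product side's energy less the reactant side's; the free energies refer to 298.15 K and to ideal gases at 1 atm each; by the entropy term is meant minus the temperature times the step's change of entropy: plus where entropy falls, minus where it rises. This step's reaction energy: -18.5 kcal/mol in electronic energy, -17.1 kcal/mol in free energy; the correction is +1.4 kcal/mol. +0.9 kcal/mol is the entropy term by itself: with the count of molecules unchanged, translation carries over and rotation nearly so; the remaining +0.5 kcal/mol of the correction comes from zero-point energy and thermal enthalpy. Over 17,607 computed steps of every class in which one molecule becomes another (up to 26 non-hydrogen atoms), the corrections have their median at +0.1 kcal/mol; -1.6 kcal/mol to +3.1 kcal/mol holds four in five; so the rule by the count of molecules reads, for a step of no known class: its electronic reaction energy unchanged, with 3.0 kcal/mol as the margin. Within the class, over 166 counted steps, the correction has its median at +2.2 kcal/mol; +1.3 kcal/mol to +3.2 kcal/mol holds four of five; this step's own correction lies inside that range. For a further step of the class: add 2.2 kcal/mol to its electronic reaction energy to obtain the one in free energy; margin 1.0 kcal/mol, and at least four in five of the counted corrections lie that near the median; both margins are on the correction between the two kinds of energy, neither on the level's own error. On this step the rule by the count of molecules adds nothing: -18.5 kcal/mol against -17.1 kcal/mol computed, 1.4 kcal/mol apart, inside the count's margin of 3.0 kcal/mol. By the class's median, -18.5 kcal/mol plus 2.2 kcal/mol, the estimate for this step is -16.3 kcal/mol: a gap of 0.8 kcal/mol to the computed -17.1 kcal/mol, inside the class's margin of 1.0 kcal/mol; of the two the class's rule lands nearer.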